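Student: When these two molecules react, how far have the new bonds come by the transition state?

Tutor: Let us begin with the drawing, `CC(C)[C:9]#[N+:8][CH2-:2].CCC[C:1]#[N:3]>>CCC[C:1]1=[N:3][CH2:2][N:8]=[C:9]1C(C)C`. The step drawn here, read from left to right, is a 1,3-dipolar cycloaddition of a nitrile ylide to a cyano group. Partner A is `[CH2-:2][N+:8]#[C:9]C(C)C`, which bears C2, N8 and C9, and partner B is `CCC[C:1]#[N:3]`, which bears C1 and N3.

Go through the atoms one at a time. In partner A, C9 carries an isopropyl group and is triple-bonded to N8, which has the positive formal charge. C2 is a methylene end with the negative formal charge. In partner B, C1 carries a propyl chain and is triple-bonded to N3. The product is a five-membered ring. Two bonds form, C9-C1 and C2-N3, and C1-N3 and N8-C9 are drawn as double bonds in the product. That leaves several open questions. How far apart are the reacting atoms at the saddle point? How much of each new bond exists there? Which partner gives electrons? What does it cost to bend each partner into shape?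

Take the distances to begin with. The optimised saddle point has 2.23 Å for C9-C1 and 2.42 Å for C2-N3 at the transition state. For comparison, the finished ring has C9-C1 at 1.50 Å at the product end of the path and C2-N3 at 1.45 Å.

Distances alone leave your question open, and a measure of bonding is needed as well: the charges are IAO charges and the bond orders are of Wiberg's kind, in the IAO basis, at B3LYP-D3(BJ)/def2-SVP. At the saddle point the calculation finds a C9-C1 bond order of 0.29 at the transition state and a C2-N3 bond order of 0.21. Counted as progress, C9-C1 stands at 28% of its change in bond order, and C2-N3 stands at 20% of its change in bond order. The two forming bonds have made 24% of their change in bond order on average, and this is an early transition state. Along the path the bonds change in one stage, with a synchronicity of 0.85 at the transition state.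

Now, which partner gives electrons? Partner A has given up 0.18 e of charge at the transition state, and partner B has taken up 0.18 e of charge at the transition state.

Energies come next. Unless something else is named, an energy here is an enthalpy at ωB97M-V/def2-TZVP on geometries from B3LYP-D3(BJ)/def2-SVP in the gas phase and a barrier is counted from the complex of the two partners. What about the cost of bending? In the calculation, the electronic distortion energy of partner A at B3LYP-D3(BJ)/def2-SVP in the gas phase, 12.1 kcal/mol, is larger than that of partner B, 7.9 kcal/mol. How high is the climb to the saddle point? The computed answer is a 13.8 kcal/mol barrier at ωB97M-V/def2-TZVP//B3LYP-D3(BJ)/def2-SVP in the gas phase, in enthalpy, above the complex of the two partners. And where does the step end? The ring lies at a -55.8 kcal/mol reaction energy at ωB97M-V/def2-TZVP//B3LYP-D3(BJ)/def2-SVP in the gas phase, in enthalpy, between the minima at the two ends of the path.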